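Which atoms change partners in this step, and what sits at them on each side?

Take the drawing first, `CCOc1ccc[c:3]([O:2][C:4](SC)=[S:7])c1>>CCOc1ccc[c:3]([S:7][C:4](SC)=[O:2])c1`: ring carbon C3 carries O2 on the left, and O2 is joined to C4, which bears S7 through a double bond and a methylsulfanyl group through a single bond. As drawn, from left to right, this step is a 1,3 shift of an aryl group from oxygen to sulfur in O-aryl thiono compounds.

The molecule on the left, `CCOc1ccc[c:3]([O:2][C:4](=[S:7])SC)c1`, is a dithiocarbonate ester with a benzene ring that also carries an ethoxy group, meta to C3. The molecule on the right, `CCOc1ccc[c:3]([S:7][C:4](=[O:2])SC)c1`, is an isomer of it and also a dithiocarbonate ester, now with S7 as the link between the ring and C4 and with O2 as a carbonyl oxygen. One bond is new on the product side, C3-S7, and one is gone, C3-O2. Inside the group, O2-C4 rises to a double bond and C4-S7 drops to a single bond. C3 has two ring neighbours, each bearing a hydrogen. C4 carries no hydrogen.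

The two levels differ in how the energy is computed, not in the structures: the geometries are those of B3LYP-D3(BJ)/def2-SVP; by reaction energy is meant the difference between the reactant and the product, each at its lowest located minimum; the comparison is of electronic energies in the gas phase. For this step the calculation gives a reaction energy of -13.5 kcal/mol at B3LYP-D3(BJ)/def2-SVP and of -14.9 kcal/mol at ωB97M-V/def2-TZVP; the shift is -1.4 kcal/mol. Among the 253 steps counted for this class, the same change of level shifts the reaction energy by -1.4 kcal/mol in the median, by -1.9 kcal/mol to -1.0 kcal/mol in eight of ten; this step is among those counted and lies inside that span. On a further step of the class, the reaction energy at ωB97M-V/def2-TZVP is estimated as the one at B3LYP-D3(BJ)/def2-SVP less 1.4 kcal/mol; 0.5 kcal/mol is the margin, that span's farthest reach from its median; such a margin covers the move from one level to the other and says nothing of the error left at the second. On this step -13.5 kcal/mol less 1.4 kcal/mol gives -14.9 kcal/mol, which is the value computed at ωB97M-V/def2-TZVP to the tenth; the rule aside, 1.4 kcal/mol separates the value at B3LYP-D3(BJ)/def2-SVP from the value at ωB97M-V/def2-TZVP.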